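`COC(=O)[N:3]=[N+:9]=[N-:6].C[CH:7]=[CH2:5]>>COC(=O)[N:3]1[N:9]=[N:6][C@H:7](C)[CH2:5]1`

`COC(=O)[N:3]=[N+:9]=[N-:6].CNC(=O)[CH:7]=[CH2:5]>>CNC(=O)[C@@H:7]1[N:6]=[N:9][N:3](C(=O)OC)[CH2:5]1`

As drawn, from left to right, either reaction is a 1,3-dipolar cycloaddition of an azide to an alkene.

Same in both: the azide partner, a methyl ester of azidoformic acid, with its carbonyl carbon bonded to N3 and the chain N3, N9, N6 drawn with a formal plus on N9 and a formal minus on N6. The alkene core is shared too: a terminal double bond C5-C7, with C5 a methylene end and C7 bearing one substituent. Two bonds form in both reactions: N3-C5 and N6-C7. C5-C7 drops to a single bond, and N3-N9 drops to a single bond. The one change is the group on C7, an atom that gains a bond. In the methyl member it is a methyl group, and the alkene is propene. In the methylcarbamoyl member it is an amide joined through its carbonyl carbon, with a methyl group on the amide nitrogen, and the alkene is an acrylamide. Each product is a triazoline: a five-membered ring of N3, N9, N6, C7 and C5, with a double bond between N9 and N6. The product is drawn with no formal charges. The ester stays on N3, the varied group stays on C7, and C7 is a stereocentre in each product as drawn.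

All barriers here are electronic energies in the gas phase; at 1.0 kcal/mol or less a gap counts as too close to call; each structure is the one optimised at B3LYP-D3(BJ)/def2-SVP, whatever the level of its energy; a barrier means, for both members, the height above the separated molecules.

The methyl member comes to a barrier of 13.9 kcal/mol at B3LYP-D3(BJ)/def2-SVP, the methylcarbamoyl member to one of 10.6 kcal/mol: the two lie 3.3 kcal/mol apart, and the methylcarbamoyl member has the lower barrier.

At B3LYP-D3(BJ)/def2-TZVP the barrier is 17.7 kcal/mol for the methyl member and 14.9 kcal/mol for the methylcarbamoyl member; the methylcarbamoyl member's is the lower by 2.8 kcal/mol.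

With the change of level the methyl member's barrier moves by +3.8 kcal/mol and the methylcarbamoyl member's by +4.3 kcal/mol; the gap, the methylcarbamoyl member's barrier less the methyl member's, goes from -3.3 kcal/mol to -2.8 kcal/mol: a move of 0.5 kcal/mol.

Across 648 counted pairs of 640 reactions in this class, 4.1 kcal/mol is the median size of a barrier's move and 0.5 kcal/mol that of a gap's; eight of ten gaps move by 1.0 kcal/mol or less; counted over the 382 pairs whose gap is called at B3LYP-D3(BJ)/def2-SVP: the same order at B3LYP-D3(BJ)/def2-TZVP in 316, the other order in none, too close to call in 66; the count takes in this pair too.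

If a further pair of this class is in question, what the gap is at B3LYP-D3(BJ)/def2-SVP serves as the estimate at B3LYP-D3(BJ)/def2-TZVP, and eight of ten stay within 1.0 kcal/mol of that; a barrier by itself moves by 4.1 kcal/mol in the median, at least twice as far as a gap (0.5 kcal/mol); the 1.0 kcal/mol comes from the spread of the gaps' moves and says nothing of the error of either level.

For this pair the gap's move is 0.5 kcal/mol: within the 1.0 kcal/mol that covers eight cases of ten; the order of the two holds, with the methylcarbamoyl member the lower at B3LYP-D3(BJ)/def2-SVP as at B3LYP-D3(BJ)/def2-TZVP.

How often such an estimate holds was counted on some computed cases of the class; for further cases it may hold less often.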